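A methyl group sits on one reacting carbon, a trifluoromethyl group sits on its neighbour, and the other reacting carbon is a plain methylene end: `C/[CH:3]=[C:2](/C(=[OH+])[CH:8]=[CH2:9])C(F)(F)F>>C[C@@H:3]1[CH2:9][CH+:8]C(O)=[C:2]1C(F)(F)F`. The step drawn here, read from left to right, is a Nazarov cyclisation.

The molecule on the left, `[CH2:9]=[CH:8]C(=[OH+])/[C:2](=[CH:3]/C)C(F)(F)F`, is a ketone with a proton on its oxygen, and the formal positive charge is drawn on that oxygen. The carbon bearing this oxygen has no label in the drawing, and two arms leave it. One arm is a vinyl group: C8 is bonded to the oxygen-bearing carbon and carries one hydrogen, and C9 is the methylene end, with two hydrogens. The other arm begins at C2, which carries the trifluoromethyl group and no hydrogen. C2 is double-bonded to C3, and C3 holds one hydrogen and the methyl group. The two ends of the chain are C3 and C9, and the oxygen-bearing carbon stands in the middle between the two arms.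

One new bond forms in this step, C9-C3, and it joins those two ends. C9-C8 drops to a single bond. C2-C3 drops to a single bond as well.

The product, `C[C@@H:3]1[CH2:9][CH+:8]C(O)=[C:2]1C(F)(F)F`, has a new five-membered ring of carbon atoms. C3 is now a stereocentre, with its methyl group and one hydrogen. The formal positive charge stands on C8. The oxygen is now a hydroxyl group, and its carbon has a new double bond to C2, which still bears the trifluoromethyl group.

Geometries from B3LYP-D3(BJ)/def2-SVP; on them electronic energies in the gas phase, barriers from the reactant at its lowest located minimum. -0.2 kcal/mol: by so much this step's barrier moves from B3LYP-D3(BJ)/def2-SVP, 20.9 kcal/mol, to B3LYP-D3(BJ)/def2-TZVP, 20.7 kcal/mol. The class's own record, 73 steps computed alike: a median move of -0.4 kcal/mol, eight of ten from -1.4 kcal/mol to +0.2 kcal/mol: this step lies inside that span. A small median move, -0.4 kcal/mol: what counts on a next step of this class computed alike is the allowance, 1.0 kcal/mol around the barrier at B3LYP-D3(BJ)/def2-SVP with the median added: it held in eight of ten or more of these steps. On this step itself 20.9 kcal/mol with the median added gives 20.5 kcal/mol, 0.2 kcal/mol from the 20.7 kcal/mol at B3LYP-D3(BJ)/def2-TZVP: within that allowance; without the median added the miss is 0.2 kcal/mol; this step is itself among the 73 steps counted.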